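`Fc1ccc([N:1]=[N+:7]=[N-:2])cc1.COC[C:3]#[CH:9]>>COC[c:3]1[n:1](-c2ccc(F)cc2)[n:7][n:2][cH:9]1`

`Fc1ccc([N:1]=[N+:7]=[N-:2])cc1.C[C:3]#[CH:9]>>C[c:3]1[n:1](-c2ccc(F)cc2)[n:7][n:2][cH:9]1`

The pair shown is made of two reactions of a single class: each time, from left to right as drawn, a 1,3-dipolar cycloaddition of an azide to an alkyne.

In the methoxymethyl member and in the methyl member alike, the left-hand side holds the same azide and an alkyne. The azide is a chain of three nitrogens, N1, N7 and N2, with a fluorophenyl ring on N1, a formal positive charge on N7 and a formal negative charge on N2. The alkyne has its triple bond between C3 and C9, and C9 carries a hydrogen. The right-hand side of each reaction holds one molecule, with a ring of five atoms made up of N1, N7, N2, C9 and C3 and no formal charges. Two bonds form: N1-C3 and N2-C9. They join the two ends of the nitrogen chain to the two alkyne carbons, so a ring closes. No pair of atoms bonded on the left-hand side is parted on the right-hand side; C3-C9, a triple bond on the left-hand side, stands as a ring bond on the right-hand side.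

The one group that is changed sits on C3. On the left-hand side that atom is an alkyne carbon; on the right-hand side it is the ring carbon bonded to N1, so the group stands on an atom whose bonds change. The methyl member has a methyl group there. The methoxymethyl member has a methoxymethyl group, attached through a methylene carbon, and its oxygen stands two bonds from C3 on each side.

At neither level is a structure relaxed again: reactants and products stand as optimised at B3LYP-D3(BJ)/def2-SVP; the reaction energies compared are electronic ones, for the gas phase; one definition serves both members: right-hand side less left-hand side, taken between the separate, relaxed molecules of the two sides; reaction energies are ranked with their signs, the more negative being the lower, and not ranked at 1.0 kcal/mol or less apart.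

At B3LYP-D3(BJ)/def2-SVP the reaction energy of the methoxymethyl member is -74.7 kcal/mol and that of the methyl member -69.7 kcal/mol; the difference comes to 5.0 kcal/mol, and the lower value belongs to the methoxymethyl member.

The methoxymethyl member has a reaction energy of -66.1 kcal/mol at B3LYP-D3(BJ)/def2-TZVP, the methyl member one of -62.7 kcal/mol: a difference of 3.4 kcal/mol, and the methoxymethyl member lies lower.

Subtracting the methoxymethyl member's reaction energy from the methyl member's gives the energy of a formal exchange: the methyl member's reaction forwards, the methoxymethyl member's backwards.

On going from B3LYP-D3(BJ)/def2-SVP to B3LYP-D3(BJ)/def2-TZVP the reaction energy of the methoxymethyl member shifts by +8.6 kcal/mol, the one of the methyl member by +7.0 kcal/mol; with its sign, the difference is +5.0 kcal/mol before and +3.4 kcal/mol after the change, 1.6 kcal/mol apart.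

From 504 reactions of this class 697 pairs were formed and counted: the median sizes are 8.3 kcal/mol for the shift of a reaction energy and 0.5 kcal/mol for the change of a difference; in eight pairs out of ten the change stays at 0.9 kcal/mol or less; a lower member is named at B3LYP-D3(BJ)/def2-SVP in 438 pairs; at B3LYP-D3(BJ)/def2-TZVP that member stays lower in 390, gives way in none, and the call is too close in 48; the pairs counted for the class include this pair.

For a pair of the class that was not counted, take the difference as it stands at B3LYP-D3(BJ)/def2-SVP and use that value at B3LYP-D3(BJ)/def2-TZVP: eight pairs out of ten stay within 0.9 kcal/mol; of the 438 ranked pairs the ranking survives in 390; single reaction energies are shifted at least twice as much, 8.3 kcal/mol against 0.5 kcal/mol in the median; the accuracy of either level is not what these counts test.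

Held against that rule, this pair's difference changes by 1.6 kcal/mol, outside the rule's 0.9 kcal/mol; and the methoxymethyl member keeps the lower reaction energy from B3LYP-D3(BJ)/def2-SVP to B3LYP-D3(BJ)/def2-TZVP.

How often such an estimate holds was counted on some computed cases of the class; for further cases it may hold less often.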